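`CC(=O)[N-:3]/[N+:1](C)=[N:7]/C.C/[CH:9]=[CH:4]/OC(F)(F)F>>CC(=O)[N:3]1[N:1](C)[N:7](C)[C@@H:4](OC(F)(F)F)[C@@H:9]1C`

`C/[N:7]=[N+:1](\C)[N-:3]C(=O)C(F)(F)F.C/[CH:9]=[CH:4]/OC(F)(F)F>>C[N:7]1[N:1](C)[N:3](C(=O)C(F)(F)F)[C@H:9](C)[C@H:4]1OC(F)(F)F`

The two reactions shown share their class: either one, taken from left to right as drawn, is a 1,3-dipolar cycloaddition of an azimine to an alkene.

The acetyl member and the trifluoroacetyl member differ in one group, the one on N3: an acetyl group in the acetyl member, a trifluoroacetyl group in the trifluoroacetyl member. On the left-hand side of each reaction stand two molecules. One is the azimine, an open chain of three nitrogens, N3, N1 and N7, with a methyl group on N1 and another on N7, a formal negative charge on N3, a formal positive charge on N1, and a double bond between N7 and N1. The other is the alkene, whose double bond joins C4, which carries the trifluoromethoxy group, to C9, which carries a methyl group. On the right-hand side of each reaction stands one neutral molecule with a ring of five atoms: N3, N1, N7, C4 and C9. Two bonds are new in it: N7-C4 forms and N3-C9 forms. No link between two atoms is gone. N7-N1 drops to a single bond, and C4-C9 drops to a single bond. The changed group stands on N3 on both sides, with its carbonyl carbon bonded directly to that atom, one of the atoms whose bonds change. The carbon that differs, bearing three fluorine atoms in the trifluoroacetyl member and three hydrogen atoms in the acetyl member, stands two bonds from N3.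

Neither the level nor the medium changes: each number is a reaction energy at B3LYP-D3(BJ)/def2-SVP in the gas phase; two reaction energies within 1.0 kcal/mol of each other are too close to call; otherwise the more negative one is named as the lower; reactants and products keep the structures optimised at B3LYP-D3(BJ)/def2-SVP, where their harmonic frequencies are computed as well; right-hand side less left-hand side, taken between the separate, relaxed molecules of the two sides: that is either member's reaction energy; a molecule's zero-point-corrected energy takes in, beside the electronic energy, the energy that its harmonic vibrations keep at absolute zero. For the reaction energy in electronic energy the calculation returns -46.3 kcal/mol for the acetyl member and -50.2 kcal/mol for the trifluoroacetyl member; the two differ by 3.9 kcal/mol, with the trifluoroacetyl member the lower. In the zero-point-corrected energy the reaction energy of the acetyl member is -41.7 kcal/mol and that of the trifluoroacetyl member -45.6 kcal/mol, so that the trifluoroacetyl member lies 3.9 kcal/mol lower. Run the trifluoroacetyl member's reaction forwards and the acetyl member's backwards, on paper: the energy of that exchange is the trifluoroacetyl member's reaction energy less the acetyl member's. On going from electronic energy to the zero-point-corrected energy the reaction energy of the acetyl member shifts by +4.6 kcal/mol, the one of the trifluoroacetyl member by +4.6 kcal/mol; the difference is -3.9 kcal/mol both times: unchanged to the tenth. For this class the count runs over 289 pairs, which draw on 214 reactions: the median sizes are 4.7 kcal/mol for the shift of a reaction energy and 0.2 kcal/mol for the change of a difference; in eight pairs out of ten the change stays at 0.5 kcal/mol or less; for the 224 pairs that can be ranked in electronic energy, the ranking in the zero-point-corrected energy is the same in 217, reversed in none and too close to call in 7; this pair was itself counted. Given a further pair from this class, take the difference in the zero-point-corrected energy to be its value in electronic energy: within 0.5 kcal/mol of that value eight times out of ten; of the 224 ranked pairs the ranking survives in 217; the 0.2 kcal/mol of a difference compares with 4.7 kcal/mol for a reaction energy on its own: at least double; the 0.5 kcal/mol reflects how the differences scatter, not how accurate the harmonic treatment is. The rule holds exactly here: the difference is the same to the tenth at both settings; and the trifluoroacetyl member keeps the lower reaction energy from electronic energy to the zero-point-corrected energy.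

How often such an estimate holds was counted on some computed cases of the class; for further cases it may hold less often.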